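`FC(F)(F)O/[CH:2]=[CH:6]/[CH2:8][O:4][CH:7]=[CH2:5]`

C5-C2 forms and O4-C8 breaks in the same step, while C7-O4 rises to a double bond, C8-C6 rises to a double bond, C5-C7 drops to a single bond and C6-C2 drops to a single bond. On the bench drawing, the starting material is `C=COC/C=C/OC(F)(F)F`, and with the reacting atoms labelled it is `FC(F)(F)O/[CH:2]=[CH:6]/[CH2:8][O:4][CH:7]=[CH2:5]`. It is an open-chain ether, with O4 as the oxygen between two carbon arms. One arm is a vinyl group: C7 is attached to O4 and carries one hydrogen, and C5, its double-bond partner, is a methylene end. The other arm has three carbons. C8 is a methylene attached to O4, C6 carries one hydrogen, and C2 is the end carbon, double-bonded to C6. C2 carries one hydrogen and the only real substituent in the molecule, a trifluoromethoxy group. That group is attached through its own oxygen, a separate atom from O4. The six reacting atoms, C2, C6, C8, O4, C7 and C5, form a ring at the transition state, and that ring has a boat shape. The product is `C=C[C@@H](CC=O)OC(F)(F)F`, labelled `FC(F)(F)O[C@H:2]([CH2:5][CH:7]=[O:4])[CH:6]=[CH2:8]`. It is an open-chain aldehyde: C7 is the aldehyde carbon, with O4 as its carbonyl oxygen. C5 is now a methylene link between C7 and C2. The trifluoromethoxy group is still on C2, which also carries its hydrogen, C5 and C6. Those four different groups make C2 a stereocentre, drawn here as one configuration. C6 and C8 form a new vinyl group on C2, with C8 as its methylene end. This reaction's class has a card, which rests on 54 reactions of our own computing; each is, as drawn, a Claisen-type [3,3]-sigmatropic rearrangement of an allyl vinyl or allyl aryl ether, sulfide or amine, and has a path that joins its two ends; all of them are computed here along the path that passes through a boat-shaped saddle point, start from a 6-substituted allyl vinyl ether, and vary in the (E) group on the end carbon of the allyl part. Energies are electronic energies at ωB97M-V/def2-TZVP//B3LYP-D3(BJ)/def2-SVP in the gas phase; a barrier counts from the minimum at the reactant end of the path. Eight of ten barriers of the card lie between 35.6 kcal/mol and 38.0 kcal/mol; the median is 37.1 kcal/mol. With each member left out in turn, the median of the others misses its barrier by 0.7 kcal/mol on the mean and comes within two kcal/mol for 93% of them. This reaction's own estimate, made without it, is 37.1 kcal/mol. The calculation gives a barrier of 36.6 kcal/mol. That lies inside the span of the card's middle eight tenths. The estimate came out 0.5 kcal/mol too high, a miss about as large as the card's mean error of 0.7 kcal/mol. At the saddle point, for C5-C2 the card's middle eight tenths run from 2.40 Å to 2.48 Å, the card's estimate is 2.45 Å, the calculated length 2.38 Å; for O4-C8 the card's middle eight tenths run from 1.98 Å to 2.08 Å, the card's estimate is 2.03 Å, the calculated length 2.00 Å. As judged by how far its bonds have changed, the saddle point is central.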